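Draw the two selenoxides and start at selenium. The 4-cyanophenyl member reacts as `C[Se@@:5](=[O:8])[CH2:7][CH2:3]c1ccc(C#N)cc1>>C[Se:5][OH:8].N#Cc1ccc([CH:3]=[CH2:7])cc1`, and the 3-furyl member starts from `C[Se@@:5](=[O:8])[CH2:7][CH2:3]c1ccoc1`. In both, Se5 carries a methyl group, the oxygen O8 and the methylene carbon C7. C7 is joined to C3, and C3 carries H3 and the ring. Reading across the arrow, H3-O8 forms, H3-C3 breaks, C7-Se5 breaks, Se5-O8 drops to a single bond and C3-C7 rises to a double bond. Selenium, its methyl group, O8 and the two-carbon chain are the same in both members. The one thing that differs is the ring, and it sits directly on C3, the atom that gives up H3.

From these drawings alone, the forecaster reasoned that the transfer of H3 to O8 would run somewhat ahead of the loss of C7-Se5. It expected C3 to carry a partial negative charge at the transition state. A ring that helps with such charge should then give the lower barrier. The forecaster argued that the cyano group would draw that charge through the ring onto the nitrile. It thought that the furan oxygen would push electron density into the ring, and it judged that push unhelpful for a centre of that kind. It expected the 4-cyanophenyl member to have the lower barrier, and it guessed a figure for the gap between the two.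

What follows is electronic energy at ωB97M-V/def2-TZVP on geometries from B3LYP-D3(BJ)/def2-SVP in the gas phase wherever nothing else is named, with each barrier counted from the reactant at its lowest located minimum. As for the order of the two barriers in the calculation, the blind forecast that the 4-cyanophenyl member would have the lower barrier holds: the barrier in electronic energy above the reactant at its lowest located minimum at ωB97M-V/def2-TZVP//B3LYP-D3(BJ)/def2-SVP in the gas phase for the 3-furyl member, 26.3 kcal/mol, is higher than that for the 4-cyanophenyl member, 23.6 kcal/mol. The blind forecast of 2.0 kcal/mol for the gap by which the 4-cyanophenyl member would lie below the other, both barriers taken in electronic energy above the reactant at its lowest located minimum at ωB97M-V/def2-TZVP//B3LYP-D3(BJ)/def2-SVP in the gas phase, came out 0.7 kcal/mol too small, which counts as a hit. With the ring on C3 as the one change, the calculation finds that the barrier in electronic energy above the reactant at its lowest located minimum at ωB97M-V/def2-TZVP//B3LYP-D3(BJ)/def2-SVP in the gas phase of the 4-cyanophenyl member lies 2.7 kcal/mol below that of the 3-furyl member.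

What do the two transition states look like? By bond order is meant the Wiberg bond order in the IAO basis, by charge the IAO charge, at B3LYP-D3(BJ)/def2-SVP. The transition state is central in both members. The ring sits on C3, and the bonds to ask about next are H3-C3, which breaks, and H3-O8, which forms, the two that meet at H3. The two members are about the same in the H3-O8 distance, the H3-C3 distance, the charge on H3, the charge on C3, the charge on C7 and the charge on O8, all at the transition state. Looking at each member alone, H3-C3 and H3-O8 are about equally far along at the transition state of the 4-cyanophenyl member, and H3-C3 and H3-O8 are about equally far along at the transition state of the 3-furyl member.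

The other breaking bond is C7-Se5, which starts at the neighbour of C3. C7-Se5 at the transition state of the 3-furyl member, 2.40 Å, is longer than that bond at the transition state of the 4-cyanophenyl member, 2.34 Å. Bond against bond, at the transition state of the 4-cyanophenyl member, H3-O8 is further along than C7-Se5, and at the transition state of the 4-cyanophenyl member, C7-Se5 is less advanced than H3-C3.

Both members end in `C[Se]O` and a ring bearing a vinyl group, and for the step as a whole, the reaction energy in electronic energy between the separate, relaxed molecules of the two sides at ωB97M-V/def2-TZVP//B3LYP-D3(BJ)/def2-SVP in the gas phase for the 3-furyl member, 1.2 kcal/mol, is lower than that for the 4-cyanophenyl member, 2.3 kcal/mol.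

Se5 is where the C7-Se5 bond ends and where O8 sits. The charge on Se5 at the transition state of the 4-cyanophenyl member, 0.80 e, is more positive than that at the transition state of the 3-furyl member, 0.75 e. Does the charge on Se5 go along with the barrier here? In this pair the lower barrier in electronic energy above the reactant at its lowest located minimum at ωB97M-V/def2-TZVP//B3LYP-D3(BJ)/def2-SVP in the gas phase goes with the more positive charge on Se5 at the transition state.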